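`C1CC1[N+:5](=[CH2:7])[O-:4].Clc1cccc([C:8]#[N:2])c1`

What does swapping the cyclopropyl group on N5 for an ethyl group do to this ring closure?

Start with what both reactions share. Each one uses the same aromatic partner, `[N:2]#[C:8]c1cccc(Cl)c1`, and its cyano group, N2-C8, is attacked by a reactant that carries a methylene end, C7, and an oxygen, O4, both bonded to N5. Here is the cyclopropyl member: `C1CC1[N+:5](=[CH2:7])[O-:4].Clc1cccc([C:8]#[N:2])c1>>Clc1cccc([C:8]2=[N:2][CH2:7][N:5](C3CC3)[O:4]2)c1`. And here is the ethyl member: `CC[N+:5](=[CH2:7])[O-:4].Clc1cccc([C:8]#[N:2])c1>>CC[N:5]1[CH2:7][N:2]=[C:8](c2cccc(Cl)c2)[O:4]1`.

Read the drawings from left to right. C7 joins N2 and O4 joins C8, and a ring of five atoms closes through N5, C7, N2, C8 and O4. Two bonds form in this one step, C7-N2 and O4-C8. C7-N5 drops to a single bond, and the triple bond N2-C8 becomes a double bond. The formal charges on N5 and O4 are gone in the ring. N5-O4 is drawn as a single bond on both sides.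

Now the one change. The varied group stands on N5. That atom forms no new bond and keeps its three neighbours, yet it is bonded to both C7 and O4, the two atoms that each take on a new partner. Three questions are open. Does the barrier respond to this swap, and in which direction? Do the two forming bonds respond at the transition state? Does the end of the step shift?

Take the barrier. Energies are given in electronic energy at ωB97M-V/def2-TZVP//B3LYP-D3(BJ)/def2-SVP in the gas phase, unless something else is named, and a barrier is counted from the separated molecules. On this footing, going from the cyclopropyl member to the ethyl member lowers the barrier in electronic energy above the separated molecules at ωB97M-V/def2-TZVP//B3LYP-D3(BJ)/def2-SVP in the gas phase by 1.1 kcal/mol, from 12.4 kcal/mol to 11.3 kcal/mol.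

Next, go through the two transition states bond by bond, and note that bond orders are Wiberg bond orders in the IAO basis and charges are IAO charges, at B3LYP-D3(BJ)/def2-SVP. With the cyclopropyl group on N5, which of the two new bonds has come further? At the transition state of the cyclopropyl member, C7-N2 and O4-C8 are about equally far along. And with the ethyl group on N5? At the transition state of the ethyl member, O4-C8 and C7-N2 are about equally far along.

How do the two structures compare across the atoms that take on the new bonds? The two members are about the same in the mean share of their change in bond order that the two forming bonds have made, the charge on C7, the charge on O4, the charge on N2, the charge on C8 and the synchronicity, all at the transition state. Where do the saddle points stand on the path? The transition state is central in both members.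

Then comes the end of the step, with the rings `Clc1cccc(C2=NCN(C3CC3)O2)c1` and `CCN1CN=C(c2cccc(Cl)c2)O1` formed: the reaction energy in electronic energy between the separate, relaxed molecules of the two sides at ωB97M-V/def2-TZVP//B3LYP-D3(BJ)/def2-SVP in the gas phase for the cyclopropyl member, -30.8 kcal/mol, is lower than that for the ethyl member, -29.6 kcal/mol.

The method used for the geometries also sets the two barriers side by side, and there the barrier in electronic energy above the separated molecules at B3LYP-D3(BJ)/def2-SVP in the gas phase for the cyclopropyl member, 9.2 kcal/mol, is higher than that for the ethyl member, 7.4 kcal/mol.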